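`[CH:2]#[N+:6][S-:5].C/[CH:9]=[N:3]/c1ccc(Cl)cc1>>C[C@@H:9]1[S:5][N:6]=[CH:2][N:3]1c1ccc(Cl)cc1`

`C[C:2]#[N+:6][S-:5].C/[CH:9]=[N:3]/c1ccc(Cl)cc1>>C[C:2]1=[N:6][S:5][C@H:9](C)[N:3]1c1ccc(Cl)cc1`

The two reactions shown share their class: either one, taken from left to right as drawn, is a 1,3-dipolar cycloaddition of a nitrile sulfide to an imine.

The single change between the two structures is the group on C2: a hydrogen in the hydrogen member, a methyl group in the methyl member. On the left-hand side of each reaction stand two molecules. One is the nitrile sulfide, a chain of three atoms, C2, N6 and S5, with C2 triply bonded to N6, a formal plus charge on N6 and a formal minus charge on S5. The other is the same imine in both members: C9 is double-bonded to N3, C9 carries a methyl group of its own and a hydrogen, and N3 carries a para-chlorophenyl ring. On the right-hand side stands one molecule, a five-membered ring running C2, N3, C9, S5, N6 and back to C2, with the formal charges gone. The right-hand side has two bonds that the left-hand side lacks: C2-N3 and S5-C9 form. C2-N6 drops from a triple to a double bond, and N3-C9 drops to a single bond. The changed group sits directly on C2, an atom whose bonds change, on each side: on the left-hand side C2 is the carbon end of the nitrile sulfide, on the right-hand side a ring carbon flanked by N3 and N6.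

The four numbers rest on the structures optimised in the gas phase; both reaction energies are defined alike: the difference between the separate, relaxed molecules of the two sides, with the left-hand side subtracted; the four reaction energies are electronic energies, computed at B3LYP-D3(BJ)/def2-SVP; lower means more negative or less positive, and a lower member is named only where the two differ by more than 1.0 kcal/mol.

The reaction energies in the gas phase are -44.0 kcal/mol (the hydrogen member) and -39.0 kcal/mol (the methyl member): the hydrogen member is lower in reaction energy by 5.0 kcal/mol.

In a conductor-like polarizable continuum model of toluene the reaction energy of the hydrogen member is -42.9 kcal/mol and that of the methyl member -37.0 kcal/mol: the hydrogen member is lower in reaction energy by 5.9 kcal/mol.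

The difference, the methyl member's reaction energy less the hydrogen member's, is itself a reaction energy: that of a formal exchange, the methyl member's reaction run forwards and the hydrogen member's run backwards.

Putting the conductor-like model of toluene in place of the gas phase shifts the hydrogen member's reaction energy by +1.1 kcal/mol and the methyl member's by +2.0 kcal/mol; that takes the difference from +5.0 kcal/mol to +5.9 kcal/mol: a change of 0.9 kcal/mol.

For this class the count runs over 71 pairs, which draw on 58 reactions: a pair's difference changes by a median of 0.9 kcal/mol, against 1.3 kcal/mol for a reaction energy alone, both as sizes; in eight pairs out of ten the change is 1.2 kcal/mol or less; for the 54 pairs that can be ranked in the gas phase, the ranking in the conductor-like model of toluene is the same in 52, reversed in 1 and too close to call in 1; this pair was itself counted for the class.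

If a pair is a new one of this class, estimate the difference in the conductor-like model of toluene by the one in the gas phase; eight times out of ten the two lie within 1.2 kcal/mol; of the 54 ranked pairs the ranking survives in 52; a difference changes by 0.9 kcal/mol in the median, a reaction energy on its own shifts by 1.3 kcal/mol: more, though not twice as much; the 1.2 kcal/mol reflects how the differences scatter, not how accurate the continuum model is.

For this pair the rule is off by 0.9 kcal/mol, a miss within the 1.2 kcal/mol that covers eight pairs in ten; the hydrogen member stays the lower member, in the gas phase and in the conductor-like model of toluene.

How often such an estimate holds was counted on some computed cases of the class; for further cases it may hold less often.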